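The starting molecule is a four-carbon acid chain that ends in a vinyl carbon carrying a hydroperoxy group and a terminal methylene. The product is a terminal alkyne whose former acid carbon now holds two hydroxyl groups and the hydroperoxy group.

`O[O:6][C:7](CC[C:2](O)=[O:8])=[CH2:9]>>O[O:6][C:2](O)(CC[C:7]#[CH:9])[OH:8]`

Two bonds form, C2-O6 and O8-H9, and two bonds break, C9-H9 and C7-O6. The reacting atoms close a ring of six at the transition state.

Atom by atom, the IAO charge, at B3LYP-D3(BJ)/def2-SVP, in e at the reactant end of the path, then at the transition state, then at the product end: C2 0.54, 0.54, 0.56; O8 -0.47, -0.61, -0.54; H9 0.16, 0.25, 0.34; C9 -0.36, -0.32, -0.24; C7 0.20, 0.21, -0.03; O6 -0.20, -0.25, -0.25.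

O8 is the carbonyl oxygen of the acid group, double-bonded to C2 in the drawing and a hydroxyl oxygen in the product. In the calculation, among the named atoms O8 has become more negative by 0.14 e on the way to the transition state, more than any other. Signs left aside, there is more charge on the named atoms at the transition state than at the reactant end of the path or at the product end.

Once more in the order reactant end of the path, transition state, product end, the bonds that change have these Wiberg orders (IAO basis, at B3LYP-D3(BJ)/def2-SVP): C2-O6 0.01, 0.65, 0.89; O8-H9 0.00, 0.22, 0.82; C9-H9 0.95, 0.61, 0.02; C7-O6 1.02, 0.27, 0.00; C2-O8 1.73, 1.24, 0.96; C7-C9 1.85, 2.19, 2.85.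

C7-O6 ties the inner oxygen of the hydroperoxy group to the vinyl carbon, and O8-H9 is the new hydroxyl bond made with a hydrogen of the terminal methylene. By the computed orders, of the bonds that form or break, C7-O6, which breaks, has come furthest at the transition state, 74% of its change in bond order, and O8-H9, which forms, least, 27%. Over the bonds that form or break (C2-O6, O8-H9, C9-H9 and C7-O6), and not over those that only change their order, the synchronicity at the transition state comes to 0.74; at 1 all of them would have gone through the same share of their change in bond order.

O8 is the end of two changing bonds, the carbonyl bond to C2 and the bond to the arriving the former H9. Reactant end of the path, transition state, product end: in that order, the sum of the Wiberg orders of the changing bonds that end at one atom: O8 (O8-H9 and C2-O8): 1.73, 1.46, 1.78, the transition state's the lowest of the three.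

For this move of the hydroperoxy group from C7 to C2, with H9 passing from C9 to O8 in the same step, the computed path has a 94.8 kcal/mol barrier in electronic energy above the minimum at the reactant end of the path at ωB97M-V/def2-TZVP//B3LYP-D3(BJ)/def2-SVP in the gas phase.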